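`O=[C:5]1[CH2:6][C@@:9](c2cc(F)cc(F)c2)(C(F)(F)F)[O:8]1`

C6-C5, C9-O8, C6-C9 and O8-C5 are the bonds to be changed in `O=[C:5]1[CH2:6][C@@:9](c2cc(F)cc(F)c2)(C(F)(F)F)[O:8]1>>O=[C:5]=[O:8].Fc1cc(F)cc([C:9](C(F)(F)F)=[CH2:6])c1`. As drawn, from left to right, this step is a loss of carbon dioxide from a beta-lactone ([2+2] cycloreversion to an alkene).

The reactant `O=[C:5]1[CH2:6][C@@:9](c2cc(F)cc(F)c2)(C(F)(F)F)[O:8]1` is built around a four-membered ring of C5, C6, C9 and O8. C5 is the carbonyl carbon of that ring: it bears an exocyclic oxygen through a double bond and is joined to C6 and O8 through single bonds. C6 is a methylene group, carrying two hydrogens beside its ring bonds. O8 is the ring oxygen and links C5 to C9. C9 is the stereocentre of the molecule and carries no hydrogen: beyond C6 and O8, it bears a trifluoromethyl group and a phenyl ring with fluorine at both meta positions.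

C6-C5 and C9-O8 are opposite sides of the ring and have no atom in common. C6-C5 breaks. C9-O8 breaks. The other two sides are the ones that change in order: C6-C9 rises to a double bond, and O8-C5 rises to a double bond. The double bond from C5 to the exocyclic oxygen stands on both sides of the arrow, and the bonds within the trifluoromethyl group and the fluorinated phenyl ring are absent from the list of changes.

The right-hand side holds two molecules. In `O=[C:5]=[O:8]`, C5 now bears two oxygens, each through a double bond. In the alkene `[CH2:6]=[C:9](c1cc(F)cc(F)c1)C(F)(F)F`, the new double bond joins C6, now a methylene end, to C9, which now bears the trifluoromethyl group and the fluorinated phenyl ring and is a stereocentre no longer.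

In this class one molecule passes through the saddle point; level, geometries and harmonic frequencies: B3LYP-D3(BJ)/def2-SVP, gas phase; both barriers count from the reactant at its lowest located minimum. Vibrations keep half a quantum each even at absolute zero: the zero-point energy; its change on the way to the saddle point goes into the barrier. A correction of -2.2 kcal/mol leads from 39.3 kcal/mol in electronic energy to 37.1 kcal/mol with zero-point energy. Four in five of 170 counted reactions of the class show a correction from -2.8 kcal/mol to -2.0 kcal/mol, median -2.4 kcal/mol. Taking 2.4 kcal/mol off the electronic barrier of each of these reactions gave the one with zero-point energy to within 0.4 kcal/mol in at least four cases in five: the margin to keep. For this reaction the median correction gives 36.9 kcal/mol, the computed barrier 37.1 kcal/mol: a gap of 0.2 kcal/mol, inside the margin. B3LYP-D3(BJ)/def2-SVP puts this step's electronic barrier too low: on the same geometries ωB97M-V/def2-TZVP gives 47.4 kcal/mol.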